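`CCS[C@H]1C[C@@H:5]2[N:3]=[N:7][C@@:8]1(C)[N:1]=[N:4]2>>CCS[C@H]1C[CH:5]=[N:3][N:7]=[C:8]1C.[N:4]#[N:1]`

`C[C@@:8]12CC[C@@H:5]([N:3]=[N:7]1)[N:4]=[N:1]2>>C[C:8]1=[N:7][N:3]=[CH:5]CC1.[N:4]#[N:1]`

Each of the two reactions drawn here, read from left to right, is a retro-Diels-Alder loss of dinitrogen from the bridged adduct of an azine and an alkene or allene.

The single change sits on one ring carbon: the ethylthio member carries an ethylthio group there, through sulfur, and the hydrogen member carries a hydrogen in its place. That carbon has no label. It is bonded to C8, so the group stands next to an atom that loses a bond and is not on a reacting atom itself. Each starting molecule is a bridged bicycle with C5 and C8 as its bridgeheads; C8 carries a methyl group and C5 a hydrogen. Three bridges join them: the N3-N7 unit, the N1-N4 unit, both drawn as nitrogen-nitrogen double bonds, and a two-carbon bridge whose methylene is bonded to C5. In both reactions C8-N1 and N4-C5 break, and no bond forms between atoms that were apart. N1 and N4 leave as dinitrogen, drawn with a triple bond. In the remaining ring, N3-N7 drops to a single bond, C8-N7 rises to a double bond and C5-N3 rises to a double bond. The organic product of each reaction is a six-membered ring of four carbons and two nitrogens, and it keeps the methyl group and whatever the substituted carbon carried.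

The numbers compared are barriers at B3LYP-D3(BJ)/def2-SVP in the gas phase; one set of geometries, from B3LYP-D3(BJ)/def2-SVP, serves both kinds of energy, and the harmonic frequencies come from there too; no lower barrier is named where the two lie within 1.0 kcal/mol; the two barriers have the same kind of zero: the reactant at its lowest located minimum; a zero-point-corrected energy holds the electronic energy and the zero-point energy of the harmonic vibrations.

In electronic energy, the ethylthio member has a barrier of 10.9 kcal/mol and the hydrogen member one of 9.8 kcal/mol: the two lie 1.1 kcal/mol apart, and the hydrogen member has the lower barrier.

The ethylthio member's barrier stands at 8.8 kcal/mol and the hydrogen member's at 7.9 kcal/mol in the zero-point-corrected energy, a gap of 0.9 kcal/mol: too close to call.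

With the change of the kind of energy the ethylthio member's barrier moves by -2.1 kcal/mol and the hydrogen member's by -1.9 kcal/mol; the gap between the two, counted as the hydrogen member's barrier less the ethylthio member's, changes from -1.1 kcal/mol to -0.9 kcal/mol, by 0.2 kcal/mol.

For the 416 pairs counted in this class, which 385 reactions make up, by size, the median move is 1.9 kcal/mol for a barrier and 0.1 kcal/mol for a gap, and eight gaps of ten move by 0.1 kcal/mol or less; taken over the 71 pairs whose gap is called in electronic energy: the same order in the zero-point-corrected energy in 59, the other order in none, too close to call in 12; this pair is among those counted.

As for a further pair of this class, what the gap is in electronic energy serves as the estimate in the zero-point-corrected energy, and eight of ten stay within 0.1 kcal/mol of that; a single barrier is another matter: its median move, 1.9 kcal/mol, is at least twice the gap's, 0.1 kcal/mol; the 0.1 kcal/mol comes from the spread of the gaps' moves and says nothing of the error of the harmonic treatment.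

This pair's own move of the gap, 0.2 kcal/mol, lies beyond the 0.1 kcal/mol that covers eight cases of ten; the hydrogen member has the lower barrier in electronic energy; in the zero-point-corrected energy the two are too close to call.

How often such an estimate holds was counted on some computed cases of the class; for further cases it may hold less often.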